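`[Au+:3]<-1(<-[C:2]2N(c3c(C)cccc3C)C=CN2c2c(cccc2C)C)<-[C:5](C)#[C:1]1c1c([NH2:4])nc(nc1)SCc1cc2ccccc2cc1`

Next to gold Au3 sit two groups: carbene carbon C2, in a five-membered ring, and the alkyne C1-C5, held side-on. Here's the step: `[Au+:3]<-1(<-[C:2]2N(c3c(C)cccc3C)C=CN2c2c(cccc2C)C)<-[C:5](C)#[C:1]1c1c([NH2:4])nc(nc1)SCc1cc2ccccc2cc1>>[Au:3]([C:1]1=[C:5](C)[NH2+:4]c2c1cnc(SCc1cc3c(cccc3)cc1)n2)<-[C:2]1N(c2c(cccc2C)C)C=CN1c1c(C)cccc1C`

At the start Au3 carries a dixylyl imidazolylidene carbene. On the alkyne, C5 carries a methyl group and C1 carries a pyrimidine ring. That ring has the amino nitrogen N4 on the carbon next to the one bonded to C1, and its far side carries a sulfur linked through a methylene group to naphthalene. The step is the closure of a five-membered ring by a neighbouring heteroatom on a gold-bound alkyne. As drawn, C5-N4 forms, and Au3-C5 breaks. In the drawn end, C1, C5, N4 and two pyrimidine carbons make up the new five-membered ring, with gold on C1. A neural network potential named OrbMol v2 yielded both energies and geometries. The whole is a cation with one charge, treated without a counterion.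

The forecaster was given the structures, the type of step, the method and a remark on the start, but no number. The forecaster took the strongly donating carbene to leave the cationic gold a moderate electrophile rather than a fierce one, and judged the two dixylyl flanks too far from the closure to matter much. It read the alkyne as polarised, with only a methyl on C5 and the electron-poor pyrimidine on C1, the carbon that ends up vinyl-bound. It judged N4 a weak nucleophile, its lone pair delocalised into an electron-poor diazine ring and its conjugation given up on attack. It reasoned that N4 also had to reach C5 across a nearly linear alkyne that must bend strongly, and it expected a substantial barrier from these two points together. The forecaster judged the product, a vinyl gold species with a pyramidal, very acidic ammonium nitrogen and nothing nearby to stabilise the charge or take a proton, to lie uphill, as it reasoned that the new bonds only partly paid for the lost conjugation and the ring strain. From an uphill step it expected a fairly late saddle point, with C5-N4 well formed but still long, and Au3-C5 stretched as the metal slipped toward C1.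

OrbMol v2 imitates ωB97M-V/def2-TZVPD; a small network trained at this level on like steps corrected the electronic energies. The electronic energies hold no zero-point energy. The scale is gas-phase electronic energy, from the first minimum, except where stated. The calculation gives a 20.8 kcal/mol barrier in electronic energy. The barrier rests on a single starting conformer. The step ends 2.5 kcal/mol above its start in electronic energy. That leaves 18.3 kcal/mol in electronic energy for the reverse step. Next comes a barrier of 23.4 kcal/mol in free energy (298 K, one atmosphere, Grimme's treatment of low modes). Thermal terms come from the potential without the correction. In free energy at 298 K the end lies at 8.5 kcal/mol against the start.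

Now the geometry. C5-N4 passes from 2.23 Å at the top of the barrier to 1.52 Å in the final form. At the top of the barrier Au3-C5 reads 2.80 Å; it is 2.24 Å in the starting form and 3.09 Å in the final form. Au3-C1 goes from 2.23 Å through 2.07 Å at the top of the barrier to 2.04 Å. C1-C5 is 1.23 Å in the starting form, 1.27 Å at the top of the barrier and 1.34 Å in the final form. The angle Au3-C1-C5 is 75° in the starting form, 111° at the top of the barrier and 131° in the final form. Au3-C2 is 2.03 Å in the starting form, 2.03 Å at the top of the barrier and 2.04 Å in the final form. The angle C2-Au3-C1 is 172° both at the top of the barrier and in the final form.

Scorecard time. The guess of 23.0 kcal/mol for the barrier in electronic energy proved 2.2 kcal/mol too high. The guess for end minus start in electronic energy, 9.0 kcal/mol, turned out 6.5 kcal/mol too high. The guess for C5-N4 at the transition state, 1.87 Å, ended up 0.36 Å too short. The guess of 2.80 Å for Au3-C5 at the saddle point met the computed value.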